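`CC[N+:9](=[CH2:2])[O-:6].FC(F)[C:4]#[CH:5]>>CC[N:9]1[CH2:2][CH:5]=[C:4](C(F)F)[O:6]1`

`CC[N+:9](=[CH2:2])[O-:6].Clc1ccc([C:4]#[CH:5])cc1>>CC[N:9]1[CH2:2][CH:5]=[C:4](c2ccc(Cl)cc2)[O:6]1`

Taken from left to right as drawn, the one reaction is a 1,3-dipolar cycloaddition of a nitrone to an alkyne and so is the other.

Same in both reactions: the nitrone on the left, with C2 as a methylene carbon double-bonded to N9, and N9 also carrying O6 and an ethyl group. Its partner on the left is a terminal alkyne, C4 triple-bonded to C5. On the right of each reaction there is just one molecule, a five-membered ring running N9, C2, C5, C4, O6 and back to N9. Note to self on the bonds, valid for both members: C2-C5 and O6-C4 are the new ones, present on the right and absent on the left. No pair of bonded atoms comes apart as drawn. C2-N9 drops to a single bond, and C5-C4 drops to a double bond. The formal plus on N9 and the formal minus on O6 are gone on the right.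

The one group that changes is the substituent on C4: difluoromethyl in the difluoromethyl member, 4-chlorophenyl in the 4-chlorophenyl member. C4 is itself an atom whose bonds change, so the group stands directly on such an atom on both sides, first on an alkyne carbon, then on the ring carbon bonded to O6.

Lower means further towards the negative; at 1.0 kcal/mol or less apart, two reaction energies are too close to call; one definition serves both members: right-hand side less left-hand side, taken between the separate, relaxed molecules of the two sides; the four numbers rest on the structures optimised at B3LYP-D3(BJ)/def2-SVP; what is compared throughout is the electronic reaction energy in the gas phase.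

At B3LYP/def2-SVP, -47.8 kcal/mol is computed as the reaction energy of the difluoromethyl member, -43.8 kcal/mol as that of the 4-chlorophenyl member: a difference of 4.0 kcal/mol, and the difluoromethyl member lies lower.

At B3LYP-D3(BJ)/def2-SVP the difluoromethyl member shows a reaction energy of -53.9 kcal/mol, the 4-chlorophenyl member one of -50.7 kcal/mol; the two differ by 3.2 kcal/mol, with the difluoromethyl member the lower.

The difference, the 4-chlorophenyl member's reaction energy less the difluoromethyl member's, is itself a reaction energy: that of a formal exchange, the 4-chlorophenyl member's reaction run forwards and the difluoromethyl member's run backwards.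

The difluoromethyl member's reaction energy shifts by -6.1 kcal/mol between B3LYP/def2-SVP and B3LYP-D3(BJ)/def2-SVP; the 4-chlorophenyl member's shifts by -6.9 kcal/mol: the difference goes from +4.0 kcal/mol to +3.2 kcal/mol, a change of 0.8 kcal/mol.

For 301 pairs from 307 reactions of the class, a reaction energy shifts by 6.6 kcal/mol in the median, a difference by 0.6 kcal/mol (sizes only); eight in ten differences change by 1.3 kcal/mol at most; for the 211 pairs that can be ranked at B3LYP/def2-SVP, the ranking at B3LYP-D3(BJ)/def2-SVP is the same in 178, reversed in none and too close to call in 33; this pair is part of that count.

For one more pair from the class, estimate the difference at B3LYP-D3(BJ)/def2-SVP by the one at B3LYP/def2-SVP; eight times out of ten the two lie within 1.3 kcal/mol; in 178 of the 211 ranked pairs the lower member stays the same; the 0.6 kcal/mol of a difference compares with 6.6 kcal/mol for a reaction energy on its own: at least double; whether either level is right in itself, these counts do not say.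

The rule, applied to this pair, misses by 0.8 kcal/mol, within the 1.3 kcal/mol allowed; the ranking is the same both times: the difluoromethyl member lies lower at B3LYP/def2-SVP and at B3LYP-D3(BJ)/def2-SVP.

How often such an estimate holds was counted on some computed cases of the class; for further cases it may hold less often.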